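Which bonds have to be made and broken in the step `C[C-:5]([N+:9](c1ccncc1)=[CH2:3])[CH:1]=[C:6](C)[CH3:4]>>C/[C:5]([N:9](c1ccncc1)[CH3:3])=[CH:1]/[C:6](C)=[CH2:4]`, and what stands on each side of it? As drawn, from left to right, this step is a [1,6] shift of hydrogen from a methyl group, cis to the dipole on the far carbon of the vinyl group, to the methylene end of a vinyl azomethine ylide, giving an N-methyl-1-aminodiene.

H4-C3 forms and H4-C4 breaks: H4 passes from C4 to C3. The reactant carries two formal charges, a positive one on N9 and a negative one on C5. N9 has three partners: C3, a methylene carbon joined to it by a double bond; C5; and a pyridine ring, attached through the ring carbon opposite the ring nitrogen. C5 bears a methyl group and is joined by a single bond to C1, which holds one hydrogen. C1 is doubly bonded to C6, and C6 bears two methyl groups, one of which is C4 with H4 on it. In the product, the formal charges are gone and N9 is the nitrogen of a tertiary amine, with single bonds to C3, C5 and the pyridine ring. N9-C3 drops to a single bond, and C3 is now a methyl carbon. C1-C5 rises to a double bond, drawn with C6 trans to the methyl group on C5. C6-C1 drops to a single bond. C4-C6 rises to a double bond, which makes C4 a terminal methylene carbon.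

Each reaction energy is taken between the reactant and the product, each at its lowest located minimum; the energies are electronic, in the gas phase; both levels are run on one set of geometries, from B3LYP-D3(BJ)/def2-SVP. This step's reaction energy is -32.4 kcal/mol at M06-2X/def2-TZVP and -34.2 kcal/mol at ωB97M-V/def2-TZVP: the reaction energy shifts by -1.8 kcal/mol. For this class (127 counted steps), the shift has a median of -1.7 kcal/mol, eight of ten from -2.6 kcal/mol to -1.0 kcal/mol; this step is among those counted and lies inside that span. Given a further step of the class, the reaction energy at ωB97M-V/def2-TZVP is estimated as the one at M06-2X/def2-TZVP less 1.7 kcal/mol; 0.9 kcal/mol is the margin, that span's farthest reach from its median; it is the shift's spread that the margin measures: how near either level comes to the true value is another matter; in this class the margin exceeds half of the median shift (0.9 kcal/mol against 1.7 kcal/mol): eight of ten counted steps shift the same way, by anything from -2.6 kcal/mol to -1.0 kcal/mol, so the rule gives the direction rather than the size. On this step: -32.4 kcal/mol less 1.7 kcal/mol gives -34.1 kcal/mol, against -34.2 kcal/mol at ωB97M-V/def2-TZVP, a gap of 0.1 kcal/mol, inside the margin; if the 1.7 kcal/mol is left out, the gap comes to 1.8 kcal/mol.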